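`C=CC[N+:9](=[CH2:3])[O-:2].C/[CH:1]=[CH:7]/C`

The bonds at issue, C3-C1, O2-C7, C3-N9 and C1-C7, all stand in this reaction: `C=CC[N+:9](=[CH2:3])[O-:2].C/[CH:1]=[CH:7]/C>>C=CC[N:9]1[CH2:3][C@@H:1](C)[C@H:7](C)[O:2]1`.

As drawn, from left to right, this step is a 1,3-dipolar cycloaddition of a nitrone to an alkene.

What does the first partner bring? The nitrone `C=CC[N+:9](=[CH2:3])[O-:2]` offers a chain of three atoms, C3, N9 and O2. C3 is a methylene end, joined to N9 by a double bond, and it carries two hydrogens and no other group. N9 bears the formal positive charge and an allyl group, attached through the methylene carbon of that group. O2 is bonded to N9 alone and bears the formal negative charge. The double bond of the allyl group is drawn unchanged in the product.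

What does the second partner bring? The alkene `C/[CH:1]=[CH:7]/C` offers C1 and C7, joined by a double bond. Each of these two carbons carries one methyl group and one hydrogen, and the two methyl groups are drawn trans. As drawn, the two alkene carbons are alike, and the labels tell them apart.

Which atom meets which? The methylene end C3 meets C1, and C3-C1 forms. The oxygen O2 meets C7, and O2-C7 forms. That makes two new bonds, one between two carbons and one between oxygen and carbon.

What becomes of the double bonds? C3-N9 drops to a single bond, and so does C1-C7. N9-O2 is drawn as a single bond on both sides of the arrow.

What does the product look like? In `C=CC[N:9]1[CH2:3][C@@H:1](C)[C@H:7](C)[O:2]1` a five-membered ring runs through N9, C3, C1, C7 and O2, and back to N9. The formal charges of the nitrone are gone, and N9 is a neutral ring nitrogen that still bears the allyl group. C3 is a ring methylene between N9 and C1. C1 and C7 each keep their methyl group and hydrogen, and each is now a stereocentre as drawn. O2 is bonded to N9 and C7.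

What do the reacting atoms make between these two ends? At the saddle point they form a ring of five atoms.

Counted from the complex of the two partners, the energies are electronic, at B3LYP-D3(BJ)/def2-SVP in the gas phase; how far a bond has come is measured by the share made of its change in Wiberg bond order from end to end of the path.

This step's barrier is 14.3 kcal/mol and its reaction energy -25.2 kcal/mol.

The saddle point has C3-C1 at 2.14 Å (bond order 0.41) and O2-C7 at 2.17 Å (bond order 0.32).

At the saddle point the two forming bonds have come 38% of their way on the mean; its class, 415 steps computed alike, has a median of 39%, with eight of ten from 30% to 42%: this step lies inside that span.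

Up to a reaction energy of -20.9 kcal/mol, their median, these steps make up the more downhill half, with saddle points at a median of 37%; the other half at 41%: in this class the bonds have come less far at the saddle points of the more downhill steps; this step is of the more downhill half.

Three classes, computed alike and ordered by their median reaction energies, each with that median and, behind it, the median of how far the bonds have come at its saddle points: 158 steps of the kind a 1,3-dipolar cycloaddition of an azimine to an alkyne: -51.5 kcal/mol, 30%; this step's own class, 415 steps: -20.9 kcal/mol, 39%; 34 steps of the kind a Nazarov cyclisation: -2.8 kcal/mol, 45%.

In this step's class the bonds have come within 9 points of the class's median in eight of ten or more of the steps: so much to allow for on a next step of the class; less far the more downhill that next step is.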